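Seeing the two structures, the forecaster thought of a cycloaddition in which a three-atom unit closes onto a triple bond. The starting materials are drawn as `COC(=O)C(C#N)=[N+]=[N-]` and `C#CC(C)=O`, and the product is `COC(=O)[C@@]1(C#N)N=NC=C1C(C)=O`. In the labelled reaction `COC(=O)[C:6](C#N)=[N+:3]=[N-:1].CC(=O)[C:4]#[CH:2]>>COC(=O)[C@@:6]1(C#N)[N:3]=[N:1][CH:2]=[C:4]1C(C)=O`, C6-C4 forms and N1-C2 forms, and no bond breaks. In the product C6 bears four substituents: the ester group, the cyano group, N3 and C4. The acetyl group stays on C4, and C2 keeps its hydrogen.

The forecaster reasoned that the ester and cyano groups on the diazo carbon would drain electron density from the three-atom unit. It reasoned that the acetyl group would leave the alkyne short of electrons as well. Two partners of this kind were expected to have weakly interacting frontier orbitals, so the barrier should lie above that of a matched pair. The forecaster argued that bringing two molecules into one ring should carry an entropy price, and that the fully substituted carbon should add to the cost. On the geometry, the forecaster mistook the terminal nitrogen for the best nucleophilic site left on the diazo compound, whose nucleophilic end is in fact the diazo carbon. The forecaster judged the terminal alkyne carbon to be the best electrophilic and most open site of the ynone. The nitrogen-carbon contact was therefore expected to be the tighter of the two, and the carbon-carbon contact the more open. The difference between them should stay limited, the forecaster thought, because neither partner would control the orbital interaction. The forecaster pictured both new bonds still away from their final lengths and the diazo unit only partly bent, and it concluded that the transition state should be central.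

For the naming that comes next, partner A is `COC(=O)[C:6](C#N)=[N+:3]=[N-:1]`, which bears N1, N3 and C6, and partner B is `[CH:2]#[C:4]C(C)=O`, which bears C2 and C4. The reacting atoms form a ring of five atoms at the saddle point, and the path has a single stage. The vibrational analysis of the optimised saddle point shows a single imaginary frequency of 453i cm-1. In that mode, C6-C4 makes up 46% of the stretching of the two forming bonds in the imaginary mode, while N1-C2 makes up 54% of the stretching of the two forming bonds in the imaginary mode.

The geometry comes before the energies. For the carbon-carbon contact the optimised structure has a C6-C4 distance of 2.31 Å at the transition state, against a C6-C4 distance of 1.50 Å at the product end of the path. On this length, the blind forecast of 2.40 Å for C6-C4 at the transition state came out 0.09 Å too long, which counts as a hit. The nitrogen-carbon contact shows an N1-C2 distance of 2.04 Å, and the ring ends with an N1-C2 distance of 1.43 Å at the product end of the path. The blind forecast of 2.20 Å for N1-C2 at the transition state came out 0.16 Å too long.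

The frontier orbitals of the two molecules can be set against each other: the gap from the HOMO of partner B to the LUMO of partner A at B3LYP-D3(BJ)/def2-SVP, 4.5 eV, is smaller than the gap from the HOMO of partner A to the LUMO of partner B at B3LYP-D3(BJ)/def2-SVP, 5.6 eV. The cost of reaching the saddle point geometry can be split between the molecules, and for this an energy convention is needed: energies are given in free energy (harmonic, 1 atm) at B3LYP-D3(BJ)/def2-TZVP//B3LYP-D3(BJ)/def2-SVP in the gas phase, unless something else is named, and a barrier is counted from the complex of the two partners. In the split, the 23.1 kcal/mol of electronic energy to distort partner A, the 10.0 kcal/mol of electronic energy to distort partner B and the electronic interaction energy of -21.9 kcal/mol between them add up to the barrier of 11.2 kcal/mol in electronic energy above the separated molecules at B3LYP-D3(BJ)/def2-SVP in the gas phase. A continuum of solvent changes this electronic barrier: going from the gas phase to the SMD (solvation model based on density) continuum model of toluene at B3LYP-D3(BJ)/def2-SVP, in electronic energy, raises the barrier, counted from the separated molecules, by 2.1 kcal/mol, and going from the gas phase to the SMD (solvation model based on density) continuum model of acetonitrile at B3LYP-D3(BJ)/def2-SVP, in electronic energy, raises the barrier, counted from the separated molecules, by 3.4 kcal/mol.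

The ring closure itself comes with a reaction energy of -23.6 kcal/mol in free energy (harmonic, 1 atm) between the minima at the two ends of the path at B3LYP-D3(BJ)/def2-TZVP//B3LYP-D3(BJ)/def2-SVP in the gas phase. Single points with other functionals give a spread, among them a barrier of 25.7 kcal/mol in free energy (harmonic, 1 atm) above the complex of the two partners at M06-2X/6-31G(d)//B3LYP-D3(BJ)/def2-SVP in the gas phase and a barrier of 28.9 kcal/mol in free energy (harmonic, 1 atm) above the complex of the two partners at ωB97X-D/def2-TZVP//B3LYP-D3(BJ)/def2-SVP in the gas phase. The reference calculation yields a barrier of 25.2 kcal/mol in free energy (harmonic, 1 atm) above the complex of the two partners at B3LYP-D3(BJ)/def2-TZVP//B3LYP-D3(BJ)/def2-SVP in the gas phase. Against this value, the blind forecast of 27.0 kcal/mol for the barrier in free energy (harmonic, 1 atm) above the complex of the two partners at B3LYP-D3(BJ)/def2-TZVP//B3LYP-D3(BJ)/def2-SVP in the gas phase came out 1.8 kcal/mol too high, which counts as a hit.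

What remains is the place of the saddle point along the path, which is read from bond orders; by bond order is meant the Wiberg bond order in the IAO basis, by charge the IAO charge, at B3LYP-D3(BJ)/def2-SVP. By this measure C6-C4 has made 26% of its change in bond order at the transition state, and N1-C2 has made 35% of its change in bond order. The bonds that are already present respond too, with C4-C2 with a bond order of 2.44 and N3-N1 with a bond order of 2.28. Over both new bonds, the two forming bonds have made 31% of their change in bond order on average, and the analysis assigns a synchronicity of 0.85 at the transition state. As to the position of the saddle point, the blind forecast that the transition state would be central does not hold: this is an early transition state. For steps of this kind the more reliable ωB97M-V/def2-TZVP puts the reaction energy about 8 kcal/mol lower than B3LYP-D3(BJ)/def2-TZVP does, which would make it about -32 kcal/mol in free energy for this step.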